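Student: In `c1cncc([N+:2]([CH-:7][CH:9]=[CH2:3])=[CH2:8])c1>>c1cncc([N:2]2[CH:7]=[CH:9][CH2:3][CH2:8]2)c1`, which bonds have to be made, and which have to be broken?

Tutor: C8-C3 has to be made: this new bond forms between the two methylene ends, C8 and C3. On the breaking side, N2-C8 drops to a single bond, and C9-C3 drops to a single bond. The step drawn here, read from left to right, is a 1,5-electrocyclisation of a C-vinyl azomethine ylide. Take the left side of the arrow. It is a neutral molecule that carries two opposite formal charges, the positive one on N2 and the negative one on C7. N2 is double-bonded to the methylene carbon C8, and C7 is joined to C9, the inner carbon of the vinyl group whose outer carbon is C3. On the right side of the arrow stands a neutral molecule with formal charges nowhere, built around a five-membered ring of one nitrogen and four carbons. Read around that ring, the atoms run N2, C7, C9, C3, C8. C7-C9 rises to a double bond, the one carbon-carbon double bond of the new ring. As for what sits at the reacting atoms, N2 bears a pyridine ring, attached at the carbon meta to the pyridine nitrogen, and C7, C9, C3 and C8 bear hydrogen alone. A single level serves throughout, B3LYP-D3(BJ)/def2-SVP in the gas phase, for geometries and harmonic frequencies too; for both reaction energies the reactant side's energy is taken off the product side's: a difference between the reactant and the product, each at its lowest located minimum; in this class one molecule becomes another; 298.15 K, every species an ideal gas at 1 atm. This step's reaction energy: -43.7 kcal/mol in electronic energy, -41.3 kcal/mol in free energy; the correction is +2.4 kcal/mol. The entropy term alone comes to +0.5 kcal/mol: as many molecules leave as entered, and what changes is mostly vibration; zero-point energy and thermal enthalpy make up the other +1.9 kcal/mol of the correction. Class aside, over 14,077 computed steps in which one molecule becomes another, none larger than 26 non-hydrogen atoms, the correction has a median of 0.0 kcal/mol, and four in five lie between -1.7 kcal/mol and +2.8 kcal/mol; for a step whose class is not counted, that gives: the electronic reaction energy as it stands, margin 2.8 kcal/mol. Within the class, over 124 counted steps, the correction has its median at +2.7 kcal/mol; +2.1 kcal/mol to +3.2 kcal/mol holds four of five; this step lies inside that range. Knowing the class sharpens the estimate: add 2.7 kcal/mol to the electronic reaction energy of a further step to reach the one in free energy, margin 0.6 kcal/mol (how far that range reaches from its median); the margins told here describe the correction's spread, not the reaction energy's accuracy. Here the rule by the count of molecules leaves -43.7 kcal/mol as it stands, and the calculation gives -41.3 kcal/mol: a gap of 2.4 kcal/mol, inside that rule's margin of 2.8 kcal/mol. By the class's rule the estimate is -43.7 kcal/mol plus 2.7 kcal/mol, or -41.0 kcal/mol: a gap of 0.3 kcal/mol to the computed -41.3 kcal/mol, inside that rule's margin of 0.6 kcal/mol; the nearer estimate is the class's.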